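We begin at the reactant end of the path, with two molecules on the board. The reaction as drawn is `c1ccc([C:1]#[N+:8][S-:3])cc1.C/[CH:5]=[CH:4]\CC#N>>C[C@@H:5]1[C:1](c2ccccc2)=[N:8][S:3][C@@H:4]1CC#N`. As drawn, from left to right, this step is a 1,3-dipolar cycloaddition of a nitrile sulfide to an alkene.

Let us read the left side slowly. In `[S-:3][N+:8]#[C:1]c1ccccc1` a phenyl group stands on C1, C1 is triple-bonded to N8, and N8 is bonded to S3. N8 carries a positive formal charge and S3 a negative one. In `C/[CH:5]=[CH:4]\CC#N` the double bond joins C4 and C5. C5 bears a methyl group, and C4 bears a methylene group that carries the cyano group.

Now the right side. The product as drawn carries no formal charges and holds a ring of five atoms. Going round it we meet C1, N8, S3, C4 and C5, and C5 closes back onto C1. Two bonds form, C1-C5 and S3-C4. C5-C4 drops to a single bond, and C1-N8, drawn triple on the left, stands double on the right. The phenyl group, the methyl group and the cyano-bearing chain stay as they are on the drawing.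

What the board leaves open is the energy along the way, and how far these bonds have come at each place. Here are our conventions: unless something else is named, an energy here is an electronic energy at B3LYP-D3(BJ)/def2-SVP in the gas phase and a barrier is counted from the complex of the two partners. Alongside it, the charges are IAO charges and the bond orders are of Wiberg's kind, in the IAO basis.

Take the atoms C1 and C5, and the atoms S3 and C4. How far apart do they stand at a point on the climb, and how high is that point? 26% of the way along the stretch of the path in which the bonds change, the electronic energy at B3LYP-D3(BJ)/def2-SVP in the gas phase lies 12.3 kcal/mol above the complex of the two partners; C1-C5 measures 2.40 Å (bond order 0.16), S3-C4 measures 2.80 Å (0.16).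

Where does the transition state lie? The transition state lies at 38% of the stretch of the path in which the bonds change. How high does it stand? The calculation gives a 13.5 kcal/mol barrier in electronic energy above the complex of the two partners at B3LYP-D3(BJ)/def2-SVP in the gas phase. Beside it stands a 16.3 kcal/mol barrier in electronic energy above the complex of the two partners at ωB97M-V/def2-TZVP//B3LYP-D3(BJ)/def2-SVP in the gas phase.

And how far have the two forming bonds come at that transition state, as a pair? At the transition state the two forming bonds stand, on average, at 29% of their change in bond order; under 40% counts as early and over 60% as late, so it is early; the per cent of the stretch measures something else, the place on the way. The path has a single stage.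

Past the transition state we look at C1 and C5 once more, and at S3 and C4. What are their distances now? 49% of the way along the stretch of the path in which the bonds change, the electronic energy at B3LYP-D3(BJ)/def2-SVP in the gas phase lies 11.9 kcal/mol above the complex of the two partners; C1-C5 measures 2.09 Å (bond order 0.47), S3-C4 measures 2.61 Å (0.40).

The point at 49% of that stretch is not the path's end: its energy stands 47.3 kcal/mol above the minimum at the product end of the path. The step carries a reaction energy that comes to -35.4 kcal/mol in electronic energy between the minima at the two ends of the path at B3LYP-D3(BJ)/def2-SVP in the gas phase. With the geometries unchanged, a better level, ωB97M-V/def2-TZVP, gives this step a reaction energy of -45.1 kcal/mol.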